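The bonds at issue in `c1cncc([CH2:4][C:7][Cl:1])c1>>c1cncc(/[CH:4]=[CH:7]\[Cl:1])c1` are H4-C7, which forms, and H4-C4, which breaks. The step drawn here, read from left to right, is a 1,2-shift of hydrogen in a singlet carbene. The reactant is a pyridine with a two-carbon side chain, attached at a ring carbon separated from the ring nitrogen by one further ring carbon. C4, the side-chain carbon joined to the ring, is a methylene carbon holding H4 and a second hydrogen. C7, the carbene centre, has two bonded partners, C4 and Cl1, and holds no hydrogen. The product is a chlorovinyl pyridine, in which C4 holds the ring and one hydrogen, and C7 holds Cl1 and the former H4. C4-C7 rises to a double bond, and the drawing places Cl1 and the pyridine ring on the same side of it. Each reaction energy is taken between the reactant and the product, each at its lowest located minimum; the geometries come from B3LYP-D3(BJ)/def2-SVP and stay the same at both levels; all energies are electronic energies in the gas phase. This step's reaction energy reads -64.8 kcal/mol at B3LYP-D3(BJ)/def2-SVP and -59.7 kcal/mol at ωB97M-V/def2-TZVP: the reaction energy shifts by +5.1 kcal/mol. In this class, with 117 steps counted, the median shift is +3.7 kcal/mol and eight of ten fall between +2.6 kcal/mol and +5.4 kcal/mol; this step is among those counted and lies inside that span. Given a further step of the class, its reaction energy at B3LYP-D3(BJ)/def2-SVP plus 3.7 kcal/mol stands for the one at ωB97M-V/def2-TZVP, allowing 1.7 kcal/mol, that span's farthest reach from its median; that margin is on the change of level alone. For this step the rule yields -64.8 kcal/mol plus 3.7 kcal/mol, that is -61.1 kcal/mol, where ωB97M-V/def2-TZVP gives -59.7 kcal/mol; the two values lie 1.4 kcal/mol apart, inside the margin.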